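`C/[C:6](N)=[C:4](/N)[C:7](=O)[CH3:3]`

Notes to self on the methyl shift. Bonds to keep straight: C3-C6 forms and C3-C7 breaks. That is the whole skeleton change, a methyl group walking from one carbon to another.

Reading the reactant `C/[C:6](N)=[C:4](/N)[C:7](=O)[CH3:3]`: C7 is the carbonyl carbon and carries the methyl C3. C7 is attached to C4, which bears an amino group and is double-bonded to C6. C6 carries its own amino group and a methyl. In the product `C[C:6](N)([C:4](N)=[C:7]=O)[CH3:3]` the methyl C3 sits on C6, which now has four single bonds: two methyls, the amino group and C4. C7 has given up its methyl and keeps only C4 and the oxygen. In the drawings C4-C6 drops to a single bond, and C4-C7 rises to a double bond, so C7 ends up doubly bonded on both sides. The full labelled equation for reference: `C/[C:6](N)=[C:4](/N)[C:7](=O)[CH3:3]>>C[C:6](N)([C:4](N)=[C:7]=O)[CH3:3]`.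

At the saddle point the reacting atoms C3, C7, C4 and C6 form a ring of four atoms. The methyl leaves C7 and arrives at C6, with C4 as the atom between them.

The saddle point and the minima on both sides were optimised at B3LYP-D3(BJ)/def2-SVP. Every other level is a single point on those geometries.

Questions for myself. How high is the barrier for moving a methyl across this four-atom ring? What does the number do when I go from the geometry's own level to each of the other three? What does the step cost between its two end minima?

Convention before any energy: barriers are counted from the minimum at the reactant end of the path; unless something else is named they are given in electronic energy, in the gas phase, at B3LYP-D3(BJ)/def2-SVP.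

Shifts come before absolute values, taking the levels in the order of their names. Starting with the same basis set, set against B3LYP-D3(BJ)/def2-SVP, B3LYP/def2-SVP//B3LYP-D3(BJ)/def2-SVP moves the barrier, counted from the minimum at the reactant end of the path, by 0.7 kcal/mol, which counts as about the same, both in electronic energy in the gas phase. Next level: set against B3LYP-D3(BJ)/def2-SVP, M06-2X/def2-TZVP//B3LYP-D3(BJ)/def2-SVP raises the barrier, counted from the minimum at the reactant end of the path, by 2.5 kcal/mol, both in electronic energy in the gas phase. And the third: set against B3LYP-D3(BJ)/def2-SVP, ωB97M-V/def2-TZVP//B3LYP-D3(BJ)/def2-SVP raises the barrier, counted from the minimum at the reactant end of the path, by 1.3 kcal/mol, both in electronic energy in the gas phase.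

Now the barriers themselves, same order of levels. To write them down in one line: on the geometries optimised at B3LYP-D3(BJ)/def2-SVP, the saddle point's and those of the minima on both sides, the barrier in electronic energy above the minimum at the reactant end of the path in the gas phase comes to 73.9 kcal/mol at B3LYP-D3(BJ)/def2-SVP, 74.5 kcal/mol at B3LYP/def2-SVP, 76.4 kcal/mol at M06-2X/def2-TZVP and 75.2 kcal/mol at ωB97M-V/def2-TZVP.

Reaction energies get their own paragraph. At the geometry's own level the step has a 25.3 kcal/mol reaction energy in electronic energy between the minima at the two ends of the path at B3LYP-D3(BJ)/def2-SVP in the gas phase. The second entry is a 26.0 kcal/mol reaction energy in electronic energy between the minima at the two ends of the path at B3LYP/def2-SVP//B3LYP-D3(BJ)/def2-SVP in the gas phase. Third in the row comes a 22.0 kcal/mol reaction energy in electronic energy between the minima at the two ends of the path at M06-2X/def2-TZVP//B3LYP-D3(BJ)/def2-SVP in the gas phase. The final entry is a 21.7 kcal/mol reaction energy in electronic energy between the minima at the two ends of the path at ωB97M-V/def2-TZVP//B3LYP-D3(BJ)/def2-SVP in the gas phase.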